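The question is what the step `[CH2:4]=[N+:3]=[N-:8].C[C:1]#[C:6]c1cccnc1>>C[C:1]1=[C:6](c2cccnc2)[CH2:4][N:3]=[N:8]1` does and how high its barrier stands. Seeing the two structures, the forecaster reasoned that a carbon-carbon triple bond should be a poor reaction site unless strongly activated. It reasoned that the diazo unit would also have to bend out of linearity on the way to the transition state.

The step drawn here, read from left to right, is a 1,3-dipolar cycloaddition of a diazo compound to an alkyne. Partner A is `[CH2:4]=[N+:3]=[N-:8]`, which bears N3, C4 and N8, and partner B is `C[C:1]#[C:6]c1cccnc1`, which bears C1 and C6. In partner B, C1 carries the methyl group and C6 carries the pyridyl ring. Two bonds form, C4-C6 and N8-C1, and a ring of five atoms closes. C4-N3 drops to a single bond, and C6-C1 is drawn as a triple bond on the left and as a double bond on the right.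

The forecaster judged the pyridyl ring to be mildly electron-withdrawing and conjugating, and it reasoned that the ring would lower the empty orbital of the triple bond somewhat. The forecaster mistakenly expected this to make C6 the more electrophilic carbon, well suited to a nucleophilic C4, though such an acceptor on C6 makes the far carbon, C1, the more electrophilic one. The methyl group on C1 should be weakly donating and small. The forecaster concluded that the barrier should lie slightly below that of a triple bond carrying two alkyl groups, because the aryl conjugation should help.

For the geometry, the forecaster reasoned that C4 should stand closer to C6 than N8 stands to C1 at the transition state. It reasoned that C4 should be the softer and more nucleophilic end of the dipole, and, following its earlier mistake, that C6 should be the electrophilic carbon. Both new bonds should still be far from their final lengths, and the triple bond and the dipole should be only partly distorted. The forecaster argued that the reaction should be strongly exothermic because two new sigma bonds would replace two pi bonds. That exothermicity should place the transition state on the early side of the path.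

Now to the calculation. The level is B3LYP-D3(BJ)/def2-TZVP//B3LYP-D3(BJ)/def2-SVP in the gas phase, the energies are given in electronic energy and a barrier is counted from the complex of the two partners, unless something else is named. The path has a single stage. Its saddle point has a single imaginary frequency of 456i cm-1.

The step has a barrier that comes to 21.8 kcal/mol above the complex of the two partners, in electronic energy at B3LYP-D3(BJ)/def2-TZVP//B3LYP-D3(BJ)/def2-SVP in the gas phase. On the height of the climb, the blind forecast of 22.0 kcal/mol for the barrier in electronic energy above the complex of the two partners at B3LYP-D3(BJ)/def2-TZVP//B3LYP-D3(BJ)/def2-SVP in the gas phase came out 0.2 kcal/mol too high, which counts as a hit. The whole step comes with a -44.2 kcal/mol reaction energy between the minima at the two ends of the path, in electronic energy at B3LYP-D3(BJ)/def2-TZVP//B3LYP-D3(BJ)/def2-SVP in the gas phase.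

Next comes the geometry of the saddle point, one new bond at a time. The optimised structure has a C4-C6 distance of 2.25 Å at the transition state; the forecast of 2.20 Å for C4-C6 came out 0.05 Å too short, which counts as a hit. The other contact lies at an N8-C1 distance of 2.30 Å. The forecast of 2.42 Å for N8-C1 came out 0.12 Å too long, which counts as a hit. In the finished ring, the product has a C4-C6 distance of 1.50 Å at the product end of the path and an N8-C1 distance of 1.43 Å.

Lengths give one measure of the saddle point, and bond orders give another. The bond orders are of Wiberg's kind, in the IAO basis and the charges are IAO charges, at B3LYP-D3(BJ)/def2-SVP. The bond order of C4-C6 at the transition state, 0.30, and that of N8-C1, 0.26, are about the same. Among the older bonds, the saddle point shows a C4-N3 bond order of 1.33 at the transition state, a C6-C1 bond order of 2.44 and an N3-N8 bond order of 2.29. In the motion across the saddle point, of the stretching of the two forming bonds in the imaginary mode, C4-C6 makes up 63%, and of the stretching of the two forming bonds in the imaginary mode, N8-C1 makes up 37%.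

The charges on the atoms that meet come next. The calculation gives a charge of -0.41 e on C4 at the reactant end of the path and a charge of -0.28 e on C4 at the transition state. The other end of the dipole has a charge of -0.16 e on N8 at the reactant end of the path and a charge of -0.10 e on N8 at the transition state. On the triple bond there is a charge of -0.09 e on C6 at the reactant end of the path and a charge of -0.10 e on C6 at the transition state, and its methyl-bearing atom has a charge of -0.02 e on C1 at the reactant end of the path and a charge of -0.05 e on C1 at the transition state. Between the two molecules, partner A has given up 0.10 e of charge at the transition state, and partner B has taken up 0.10 e of charge at the transition state.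

What remains is the position of the saddle point on the path. C4-C6 stands at 29% of its change in bond order at the transition state, and N8-C1 stands at 23% of its change in bond order. On average the two forming bonds stand at 26% of their change in bond order. As to that position, the blind forecast that the transition state would be early holds: the saddle point is early. With the geometries unchanged, a better level, ωB97M-V/def2-TZVP, gives this step a reaction energy of -51.8 kcal/mol.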